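Start with the molecule as drawn, `C1[O:3][C@H:6]1[C:7]#[CH:8]`. It is a three-membered ring of one oxygen and two carbons. One ring carbon is a plain methylene. The other, C6, carries the hydrogen H6 and an ethynyl group, C7 joined to the terminal carbon C8 by a triple bond. The ring oxygen O3 is bonded directly to C6, so H6 and O3 are neighbours across a single atom.

The product is `C([OH:3])[C-:6]=[C:7]=[CH+:8]`. Here the former H6 stands on O3, which is now a hydroxyl group on the methylene carbon. The bookkeeping reads like this: C6-H6 breaks, C6-O3 breaks and the small ring is opened, and O3-H6 forms. C6 is drawn with a negative charge and C8 with a positive one, and the carbon chain is drawn with two double bonds in a row. C7-C6 rises to a double bond. C8-C7 is drawn as a double bond in the product.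

At the saddle point, H6, O3 and C6 make up a three-membered ring of reacting atoms, while the changes along the chain to C8 lie outside it. The geometries of this saddle point and of the minima on either side were optimised at B3LYP-D3(BJ)/def2-SVP in the gas phase; every other level is an energy evaluation on those same structures.

For somebody planning chemistry around such a number, the questions are plain. How high is the barrier for this hydrogen shift? How far does the answer depend on which level was asked? What does the dispersion term contribute?

A word on conventions before any energy: what follows is electronic energy at B3LYP-D3(BJ)/def2-SVP in the gas phase wherever nothing else is named, with each barrier counted from the minimum at the reactant end of the path.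

The dispersion term is taken by itself: at B3LYP-D3(BJ)/def2-SVP, in electronic energy, the D3(BJ) dispersion term moves the barrier, counted from the minimum at the reactant end of the path, by 0.3 kcal/mol, which counts as about the same. Next come the two levels with the triple-zeta basis set. For the first, going from B3LYP-D3(BJ)/def2-SVP to M06-2X/def2-TZVP//B3LYP-D3(BJ)/def2-SVP, in electronic energy in the gas phase, raises the barrier, counted from the minimum at the reactant end of the path, by 6.6 kcal/mol. For the second, going from B3LYP-D3(BJ)/def2-SVP to ωB97M-V/def2-TZVP//B3LYP-D3(BJ)/def2-SVP, in electronic energy in the gas phase, raises the barrier, counted from the minimum at the reactant end of the path, by 3.2 kcal/mol.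

With the shifts told, the barriers themselves can be set side by side: keeping the structures of the saddle point and of the minima on both sides as B3LYP-D3(BJ)/def2-SVP gave them, the barrier in electronic energy above the minimum at the reactant end of the path in the gas phase is 65.1 kcal/mol at B3LYP-D3(BJ)/def2-SVP, 65.4 kcal/mol at B3LYP/def2-SVP, 71.7 kcal/mol at M06-2X/def2-TZVP and 68.3 kcal/mol at ωB97M-V/def2-TZVP.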